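Four bonds have to change in `COC[C@:5]1(c2ccccc2)[CH2:3][C:8](=O)[O:4]1>>COC[C:5](c1ccccc1)=[O:4].O=[C:8]=[CH2:3]`: C3-C5 breaks, O4-C8 breaks, C3-C8 rises to a double bond and C5-O4 rises to a double bond. As drawn, from left to right, this step is a [2+2] cycloreversion of a beta-lactone to a ketene and a carbonyl compound.

The reactant, `COC[C@:5]1(c2ccccc2)[CH2:3][C:8](=O)[O:4]1`, holds a four-membered lactone ring. In that ring, C5 is bonded to C3 and to O4, and C8 is bonded to the same two atoms. The two bonds that break, C3-C5 and O4-C8, share no atom. C5 carries no hydrogen: beyond its two ring bonds it bears a phenyl group and a methoxymethyl group, and it is the one stereocentre of the molecule. The phenyl group is attached to C5 directly through a ring carbon. The methoxymethyl group is attached through its methylene carbon, which places the ether oxygen one atom away from C5. C3 is a methylene carbon with two hydrogens, and no bond to hydrogen stands among the four changes. C8 is the carbonyl carbon of the lactone, and its carbonyl oxygen, which carries no label, stays bonded to it. O4 is the ring oxygen, singly bonded to C5 and to C8.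

The ring is gone in the products. One is the ketone `COC[C:5](=[O:4])c1ccccc1`, in which C5 bears a double bond to O4 beside its phenyl and methoxymethyl groups, and the stereocentre has disappeared. The other is ketene, `[CH2:3]=[C:8]=O`, in which C8 bears double bonds to C3 and to its own oxygen, and C3 is a terminal methylene end.

Geometries from B3LYP-D3(BJ)/def2-SVP; on them electronic energies in the gas phase, barriers from the reactant at its lowest located minimum. The barrier of this step: 48.6 kcal/mol at B3LYP-D3(BJ)/def2-SVP; 46.5 kcal/mol at B3LYP-D3(BJ)/def2-TZVP; the move, -2.1 kcal/mol. Of its class 161 steps are computed alike: for them that move has a median of -2.7 kcal/mol, and eight of ten lie between -3.6 kcal/mol and -2.3 kcal/mol: this step lies over the upper end of that span. What to allow for on a next step of this class computed alike: 0.9 kcal/mol around the barrier at B3LYP-D3(BJ)/def2-SVP with the class's median added, as in eight of ten or more of these steps. This step's own sum, 45.9 kcal/mol, misses its barrier at B3LYP-D3(BJ)/def2-TZVP by 0.6 kcal/mol: within the allowance. B3LYP-D3(BJ)/def2-TZVP puts this step's barrier too low: on the same geometries ωB97M-V/def2-TZVP gives 55.4 kcal/mol.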